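The forecaster mistakenly reasoned from `[CH2:6]=[O+:2][O-:7].COC(=O)[C:4](Cl)=[CH2:3]>>COC(=O)[C@:4]1(Cl)[O:7][O:2][CH2:6][CH2:3]1` that the carbon end of the dipole should be strongly nucleophilic and that its terminal oxygen should be electrophilic; in a carbonyl oxide the terminal oxygen is the nucleophilic end and the carbon the electrophilic one. The step drawn here, read from left to right, is a 1,3-dipolar cycloaddition of a carbonyl oxide to an alkene. Partner A is `[CH2:6]=[O+:2][O-:7]`, which bears O2, C6 and O7, and partner B is `[CH2:3]=[C:4](Cl)C(=O)OC`, which bears C3 and C4. In the drawing, C6 is the carbon of partner A and O7 is its terminal oxygen, with O2 in the middle. C4 carries the chlorine and the ester group, and C3 is the bare methylene end of the double bond. Two bonds form, C6-C3 and O7-C4. C6-O2 is drawn double in partner A and C3-C4 is drawn double in partner B, and each drops to a single bond in the product. The product is a five-membered ring in which two oxygens are bonded to each other, and the chlorine and the ester group share one ring carbon.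

The forecaster argued that the chlorine and the ester group on C4 should leave C3 as the electron-poor, exposed end of the alkene. It reasoned that C6 should therefore be drawn mainly to C3. It expected C4, with both groups on it, to resist the approach of O7. It concluded that O7-C4 should stay noticeably longer than C6-C3 at the transition state. The forecaster thought the dipole high in energy and the new bonds strong. It expected a small climb from the complex of the two partners, with the electron-poor alkene suited to the carbon it had mistaken for the nucleophilic end. A low barrier and a strongly exothermic ring closure should mean an early transition state, with both forming bonds still long.

Anyone planning this step wants to know how high the climb is and what the top looks like. Turn now to the calculation. Unless something else is named, an energy here is an electronic energy at ωB97M-V/def2-TZVP on geometries from B3LYP-D3(BJ)/def2-SVP in the gas phase, and a barrier is counted from the complex of the two partners. The structure in question is the exo transition state, with the ester carbonyl group s-cis to the reacting double bond beside it. It has a single imaginary frequency of 220i cm-1, and along the path the bonds change in one stage. Over that saddle point the climb comes to a barrier of 3.1 kcal/mol in electronic energy above the complex of the two partners at ωB97M-V/def2-TZVP//B3LYP-D3(BJ)/def2-SVP in the gas phase. The blind forecast of 6.0 kcal/mol for the barrier in electronic energy above the complex of the two partners at ωB97M-V/def2-TZVP//B3LYP-D3(BJ)/def2-SVP in the gas phase was 2.9 kcal/mol too high. Once over the top, the step delivers a reaction energy in electronic energy between the minima at the two ends of the path at ωB97M-V/def2-TZVP//B3LYP-D3(BJ)/def2-SVP in the gas phase that comes to -62.6 kcal/mol.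

What does reaching the top cost each partner? The electronic distortion energy of partner A at B3LYP-D3(BJ)/def2-SVP in the gas phase, 3.2 kcal/mol, and that of partner B, 2.7 kcal/mol, are about the same. In that same geometry the calculation finds an electronic interaction energy of -14.4 kcal/mol between the two distorted partners at the transition state at B3LYP-D3(BJ)/def2-SVP in the gas phase. For the frontier orbitals, the gap from the HOMO of partner B to the LUMO of partner A at B3LYP-D3(BJ)/def2-SVP, 4.8 eV, is smaller than the gap from the HOMO of partner A to the LUMO of partner B at B3LYP-D3(BJ)/def2-SVP, 5.1 eV.

Now the new bonds, one at a time. The optimised structure has C6-C3 measuring 2.36 Å at the transition state. The forecast of 2.20 Å for C6-C3 was 0.16 Å too short. On the oxygen side it shows O7-C4 measuring 2.48 Å. The forecast of 2.45 Å for O7-C4 was 0.03 Å too short, which counts as a hit. The ring product, for comparison, has C6-C3 measuring 1.53 Å at the product end of the path and O7-C4 measuring 1.39 Å. As for the motion across the top, of the stretching of the two forming bonds in the imaginary mode, C6-C3 makes up 78%.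

Lengths tell a chemist only part of how far a bond has come, and the electron count between the atoms is the next thing to ask about. By bond order is meant the Wiberg bond order in the IAO basis, by charge the IAO charge, at B3LYP-D3(BJ)/def2-SVP. The new bonds stand at C6-C3 with a bond order of 0.24 at the transition state and O7-C4 with a bond order of 0.14. The bonds already present in the partners show C6-O2 with a bond order of 1.44 and C3-C4 with a bond order of 1.64. C6-C3 has made 22% of its change in bond order, and O7-C4 has made 12% of its change in bond order. On average the two forming bonds stand at 17% of their change in bond order. The blind forecast that the transition state would be early holds: the transition state is early.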